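`[Au+:4]<-1(<-[C:3](#[C:1]1c1cc(ccc1[NH2:2])S(N[C@@H]1SC(S(=O)(N)=O)=NN1)(=O)=O)C)<-[P:5](c1ccccc1)(C)C`

You asked how this ring forms, and the answer starts at the metal, where Au4 holds P5 and, side-on, the alkyne carbons C1 and C3.

`[Au+:4]<-1(<-[C:3](#[C:1]1c1cc(ccc1[NH2:2])S(N[C@@H]1SC(S(=O)(N)=O)=NN1)(=O)=O)C)<-[P:5](c1ccccc1)(C)C>>[Au:4](<-[P:5](C)(C)c1ccccc1)[C:1]1=[C:3]([NH2+:2]c2c1cc(cc2)S(=O)(=O)N[C@H]1NN=C(S(=O)(N)=O)S1)C`

The ligands on Au4 at the start include dimethylphenylphosphine. Beyond the metal, C3 carries a methyl group and C1 carries an aryl ring, with the amino nitrogen N2 on the neighbouring ring carbon and a sulfonyl group para to N2. That sulfonyl group leads through a nitrogen to a ring of one sulfur, two nitrogens and two carbons, which bears a sulfamoyl group. What happens here is the attack of an ortho heteroatom on an aryl alkyne bound to gold. In the end form, a new ring holds C1, C3, N2 and two aryl carbons, N2 carries two hydrogens and the positive charge, and Au4 sits on C1 with P5 still attached. The system bears a single positive charge in all, and no counterion was included. The neural network potential OrbMol v2 produced both geometries and energies. As the drawing has it, C3-N2 forms, and Au4-C3 breaks.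

The forecaster was given the structures, the type of step, the method and a remark on the start, but no number. The forecaster began with the reach of N2 to the far carbon C3, a ring closure in the endo sense, and judged the geometry tight, with the nitrogen approaching on the side away from gold while the aryl-alkyne axis had to bend. It also took N2 for a weak nucleophile, its electrons drawn off by the sulfonyl group and partly shared with the ring. The electron-rich phosphine, it reasoned, made the gold fragment a good donor, which dulled alkyne activation a little yet steadied the vinyl gold forming at C1, and gold was to slip from side-on to a firm single bond there, with Au4-C3 stretching well past its starting value. The forecaster reasoned that with no base present the product kept an ammonium nitrogen without pyrrole-type aromaticity, its charge poorly stabilised in the gas phase, though the vinyl gold helped a little; it also counted on a little help from nearby sulfonyl oxygens, mistakenly, as the sulfonyl group lies across the aryl ring, para to N2. The new carbon-nitrogen bond offset the lost alkyne pi bond, yet the forecaster still judged the step modestly uphill. An uphill step pointed to a fairly late saddle point, and it weighed ring strain and the weak nucleophile against the cationic gold activation to place the barrier.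

Now for what came out. OrbMol v2 imitates ωB97M-V/def2-TZVPD, and a small network trained at this level on like steps corrected the electronic energies. Zero-point energy is left out of the electronic energies. Gas-phase electronic energy is meant, counted from the starting minimum, unless noted. The step takes a climb of 15.1 kcal/mol in electronic energy to the saddle point. The barrier rests on one starting conformer. The guess for the barrier in electronic energy, 18.0 kcal/mol, lay 2.9 kcal/mol too high. The profile also holds an activation barrier of 18.9 kcal/mol in electronic energy for the way back. The second minimum sits 3.8 kcal/mol below the first in electronic energy. For the end minus the start in electronic energy the forecast was 6.0 kcal/mol, 9.8 kcal/mol too high. Next comes 16.0 kcal/mol as the free energy of activation at 298 K and one atmosphere (low modes after Grimme). The free energy of the step at 298 K comes to 1.1 kcal/mol. The thermal terms were taken from the uncorrected potential.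

Take the new ring bond first. C3-N2 goes from 2.27 Å in the transition state to 1.52 Å in the product form. For C3-N2 at the transition state the guess came to 1.90 Å, 0.37 Å too short. Now turn to the metal. Au4-C3 runs from 2.29 Å in the reactant form to 2.73 Å at the saddle point and to 3.06 Å in the product form. The forecast of 2.70 Å for Au4-C3 at the saddle point came out 0.03 Å too short. Au4-C1 comes to 2.11 Å at the saddle point, against 2.28 Å in the reactant form and 2.07 Å in the product form. The remaining readings finish the picture. C1-C3 is 1.23 Å in the reactant form, 1.26 Å in the transition state and 1.33 Å in the product form. In the reactant form the angle Au4-C1-C3 is 75°, at the transition state 106°, in the product form 127°. The angle P5-Au4-C1 is 176° both at the saddle point and in the product form. The other steps of the cycle were not computed.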